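The bonds to be made and broken are read from `COC(=O)[C:9]#[N+:4][N-:2]C.CCC[C:8]#[N:7]>>CCC[c:8]1[n:2](C)[n:4][c:9](C(=O)OC)[n:7]1`. As drawn, from left to right, this step is a 1,3-dipolar cycloaddition of a nitrile imine to a nitrile. Two bonds have to form, C9-N7 and N2-C8, and no link between two atoms breaks outright. The nitrile imine, `C[N-:2][N+:4]#[C:9]C(=O)OC`, offers a chain of three atoms: C9 carries the methyl ester group and is triple-bonded to N4, which bears the formal positive charge; N4 is singly bonded to N2, which bears the formal negative charge and a methyl group. The nitrile, `CCC[C:8]#[N:7]`, offers a pair of atoms: C8 carries the propyl chain and is triple-bonded to N7. The product, `CCC[c:8]1[n:7][c:9](C(=O)OC)[n:4][n:2]1C`, is a triazole whose new five-membered ring consists of C8, N2, N4, C9 and N7; in it C9 bears the ester group, N2 the methyl group and C8 the propyl chain, N4 and N7 bear no substituent, and the formal charges are gone. The triple bonds C9-N4 and N7-C8 are drawn as ring bonds there. The geometries come from B3LYP-D3(BJ)/def2-SVP; the barriers, electronic energies in the gas phase, count from the separated molecules. +4.5 kcal/mol: by so much this step's barrier moves from B3LYP-D3(BJ)/def2-SVP, 5.0 kcal/mol, to ωB97M-V/def2-TZVP, 9.5 kcal/mol. Its class, 39 steps computed alike, has a median of +3.8 kcal/mol for that change, with eight of ten from +2.6 kcal/mol to +4.9 kcal/mol: this step lies inside that span. For a next step computed alike expect the barrier at ωB97M-V/def2-TZVP within 1.2 kcal/mol of its barrier at B3LYP-D3(BJ)/def2-SVP plus the class's median: eight of ten or more of the counted steps lay inside. If nothing is added, this step's barrier at B3LYP-D3(BJ)/def2-SVP is 4.5 kcal/mol off the one at ωB97M-V/def2-TZVP; with the median added the sum reads 8.8 kcal/mol and misses by 0.7 kcal/mol: within the allowance. This step is itself among the 39 steps counted.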